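I begin with what the forecaster had in front of it. It had the structures, the bonds that change, the level and the medium. It had no number of the calculation. I take the same seat and read the drawing.

The reaction as drawn is `C[S:3]Cc1ccco1.C/C=C/[CH2:2][Br:7]>>C/C=C/[CH2:2][S@+:3](C)Cc1ccco1.[Br-:7]`. As drawn, from left to right, this step is a bimolecular alkylation of a sulfide by an alkyl halide to a sulfonium salt. Partner A is `C[S:3]Cc1ccco1`, which bears S3, and partner B is `C/C=C/[CH2:2][Br:7]`, which bears C2 and Br7.

I read partner A. S3 stands between a methyl group and a methylene group. That methylene group carries a furan ring, a ring of five atoms with one oxygen. Now partner B. C2 is a methylene end that bears Br7. It stands next to a carbon-carbon double bond, and a methyl group closes the chain at the far end of that double bond.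

Two bonds change. S3-C2 forms. C2-Br7 breaks. The furan ring looks the same on both sides of the arrow. S3 ends with three carbon neighbours and a positive formal charge. Br7 leaves as bromide, so two neutral partners give two charged products. That much is plain from the drawing.

Now the forecaster's line of thought. It judged the sulfur to be a soft nucleophile, well matched to a soft carbon. It expected the furan ring to leave that sulfur moderately nucleophilic. The forecaster reasoned that the double bond would spread the partial positive charge developing at C2, and that this would lower the barrier. It expected bromide to be a good leaving group. The forecaster thought that the surrounding medium would stabilise the partial charges of the transition state. From these points the forecaster inferred a figure for the barrier.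

Then the geometry. The forecaster expected C2-Br7 to be stretched well past its starting length. It expected S3-C2 to be still clearly longer than the final bond. The forecaster assumed that the help of the double bond would shape both distances, and it guessed a value for each. It reasoned that the ion pair would lie above the neutral complex and would draw the transition state toward the product side. It also reasoned that the double bond would keep the transition state from being very late. The forecaster concluded that the transition state would be central.

I turn to the calculation and go to the saddle point. It has a single imaginary frequency of 186i cm-1. I take the bond that breaks. Partner B enters with C2-Br7 measuring 2.03 Å at the reactant end of the path. The optimised saddle point has C2-Br7 measuring 2.68 Å at the transition state. The forecast of 2.50 Å for C2-Br7 came out 0.18 Å too short.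

Now the bond that forms. The same structure has S3-C2 measuring 2.72 Å. The forecast of 2.40 Å for S3-C2 came out 0.32 Å too short. The far side of the step brings S3-C2 measuring 1.86 Å at the product end of the path. Across C2 the saddle point has an angle S3-C2-Br7 of 158° at the transition state.

How far have the bonds come? The bond orders are of Wiberg's kind, in the IAO basis and the charges are IAO charges, at B3LYP-D3(BJ)/ma-def2-SVP (with p functions on hydrogen). At the saddle point I find S3-C2 with a bond order of 0.24 at the transition state and C2-Br7 with a bond order of 0.33. S3-C2 stands at 26% of its change in bond order, and C2-Br7 stands at 65% of its change in bond order. The two forming and breaking bonds have made 45% of their change in bond order on average. The blind forecast that the transition state would be central holds: the transition state is central. The path runs in two stages through a single transition state, with no minimum between them. As for the sequence, along the path C2-Br7 changes before S3-C2.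

Where has the charge gone? I hold the two ends of the comparison side by side. The start of the path has 0.03 e on S3 at the reactant end of the path and -0.17 e on Br7. The saddle point has 0.20 e on S3 at the transition state and -0.71 e on Br7. Partner A has given up 0.22 e of charge at the transition state, and partner B has taken up 0.22 e of charge at the transition state. Which pair of frontier orbitals lies closer? The gap from the HOMO of partner B to the LUMO of partner A at B3LYP-D3(BJ)/ma-def2-SVP (with p functions on hydrogen), 6.6 eV, is larger than the gap from the HOMO of partner A to the LUMO of partner B at B3LYP-D3(BJ)/ma-def2-SVP (with p functions on hydrogen), 5.0 eV.

That settles the structure. I fix it and move on to the energies. Unless something else is named, an energy here is a free energy (harmonic, 1 M) at ωB97M-V/def2-TZVP on geometries from B3LYP-D3(BJ)/ma-def2-SVP (with p functions on hydrogen) in a conductor-like polarizable continuum model of acetonitrile, and a barrier is counted from the complex of the two partners; the geometries were optimised in that medium too. I look at the end of the path before the climb. The step comes out with a reaction energy of -6.2 kcal/mol in free energy (harmonic, 1 M) between the minima at the two ends of the path at ωB97M-V/def2-TZVP//B3LYP-D3(BJ)/ma-def2-SVP (with p functions on hydrogen) in a conductor-like polarizable continuum model of acetonitrile. The forecaster's guess that the ion pair would lie above the neutral complex does not hold at this level. One more figure belongs to the medium. Going from the gas phase to a conductor-like polarizable continuum model of acetonitrile at B3LYP-D3(BJ)/ma-def2-SVP (with p functions on hydrogen), both on the geometries optimised in a conductor-like polarizable continuum model of acetonitrile, in electronic energy, lowers the barrier, counted from the separated molecules, by 11.5 kcal/mol. Now the climb itself. Keeping the structures of the saddle point and of the minima on both sides as B3LYP-D3(BJ)/ma-def2-SVP (with p functions on hydrogen) gave them, the barrier in free energy (harmonic, 1 M) above the complex of the two partners in a conductor-like polarizable continuum model of acetonitrile is 8.9 kcal/mol at B3LYP-D3(BJ)/ma-def2-SVP (with p functions on hydrogen), 17.1 kcal/mol at M06-2X/def2-TZVP, 13.5 kcal/mol at PBE0-D3(BJ)/def2-TZVP, 16.8 kcal/mol at ωB97X-D/def2-TZVP and 17.0 kcal/mol at ωB97M-V/def2-TZVP. The blind forecast of 21.0 kcal/mol for the barrier in free energy (harmonic, 1 M) above the complex of the two partners at ωB97M-V/def2-TZVP//B3LYP-D3(BJ)/ma-def2-SVP (with p functions on hydrogen) in a conductor-like polarizable continuum model of acetonitrile came out 4.0 kcal/mol too high.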